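Which bonds have to be made and broken in `C[S@@:3](=O)[O:6][CH2:5][C:7]#[C:4]c1ccncc1>>C[S@@:3](=O)(=[O:6])[C:4](c1ccncc1)=[C:7]=[CH2:5]`? C4-S3 has to form and C5-O6 has to break. Read the two sides atom by atom. On the left, S3 carries a methyl group, an oxo oxygen and O6; O6 leads to the methylene carbon C5, and C5 leads to C7, which is triply bonded to C4, the carbon that bears the pyridine ring. On the right, S3 keeps O6 and its other oxygen and holds C4, while C5 stands as the methylene end of a chain of three carbons. C7-C5 rises to a double bond, O6-S3 rises to a double bond, and C4-C7 drops to a double bond. The step drawn here, read from left to right, is a [2,3] rearrangement of a propargyl sulfinate to an allenyl sulfone.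

The saddle point and the minima on both sides were optimised at B3LYP-D3(BJ)/def2-SVP in the gas phase, and at that saddle point the reacting atoms form a ring of five atoms. What has to be known next? How high is the barrier on these structures, and what does each other level give when it is applied as a single point to them? Does the step cost energy or release it? Here energies are given in electronic energy at B3LYP-D3(BJ)/def2-SVP in the gas phase, unless something else is named, and a barrier is counted from the reactant at its lowest located minimum.

The geometry's own level comes first: the step faces a 33.0 kcal/mol barrier in electronic energy above the reactant at its lowest located minimum at B3LYP-D3(BJ)/def2-SVP in the gas phase. The same structures, with only the basis set exchanged, carry a 30.7 kcal/mol barrier in electronic energy above the reactant at its lowest located minimum at B3LYP-D3(BJ)/6-31G(d)//B3LYP-D3(BJ)/def2-SVP in the gas phase. A single point with another functional and another basis set returns a 22.5 kcal/mol barrier in electronic energy above the reactant at its lowest located minimum at PBE0-D3(BJ)/def2-TZVP//B3LYP-D3(BJ)/def2-SVP in the gas phase.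

What of the two ends of the step? The geometry's own level assigns it a reaction energy of 1.5 kcal/mol in electronic energy between the separate, relaxed molecules of the two sides at B3LYP-D3(BJ)/def2-SVP in the gas phase. The exchange of basis set brings a reaction energy of -3.0 kcal/mol in electronic energy between the separate, relaxed molecules of the two sides at B3LYP-D3(BJ)/6-31G(d)//B3LYP-D3(BJ)/def2-SVP in the gas phase. The single point with another functional and another basis set brings a reaction energy of -14.8 kcal/mol in electronic energy between the separate, relaxed molecules of the two sides at PBE0-D3(BJ)/def2-TZVP//B3LYP-D3(BJ)/def2-SVP in the gas phase.

Three barriers are now on the table, and a sceptic asks for the exact distance of each single point from the geometry's own level. For the exchange of basis set, set against B3LYP-D3(BJ)/def2-SVP, B3LYP-D3(BJ)/6-31G(d)//B3LYP-D3(BJ)/def2-SVP lowers the barrier, counted from the reactant at its lowest located minimum, by 2.3 kcal/mol, both in electronic energy in the gas phase. For the other single point, set against B3LYP-D3(BJ)/def2-SVP, PBE0-D3(BJ)/def2-TZVP//B3LYP-D3(BJ)/def2-SVP lowers the barrier, counted from the reactant at its lowest located minimum, by 10.5 kcal/mol, both in electronic energy in the gas phase.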